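Read from the structures as drawn, the reactant `C[C:7](=[CH2:6])[NH:8][OH:4]` carries a hydroxyl group on N8, and N8 is bonded to C7, the inner carbon of a terminal alkene. C7 bears a methyl group as well, and its double-bond partner C6 is a methylene end. The hydroxyl hydrogen H4 sits on O4, so the chain from H4 to C6 runs through O4, N8 and C7. In the product `C[C:7]([CH3:6])=[NH+:8][O-:4]` the same hydrogen is found on C6, which has become a second methyl group on C7, while N8 keeps its own hydrogen, takes a formal positive charge and holds an oxygen with a formal negative charge.

The bookkeeping of the step is short. O4-H4 breaks. C6-H4 forms. C7-C6 drops to a single bond, and N8-C7 rises to a double bond. One hydrogen is thus handed from oxygen to carbon within one molecule, and a neutral reactant gives a product with separated formal charges on neighbouring atoms.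

What the drawings leave open is a matter of energy. How high is the saddle point of this transfer above the reactant minimum? On which side of the reactant does the product minimum lie? And how does each answer depend on the level at which the energy is evaluated? For the convention, what follows is electronic energy at B3LYP-D3(BJ)/def2-SVP in the gas phase wherever nothing else is named, with each barrier counted from the minimum at the reactant end of the path.

The saddle point and both minima were optimised at that level; each further level is a single point on those structures. For the geometry's own level the calculation finds a 24.1 kcal/mol barrier in electronic energy above the minimum at the reactant end of the path at B3LYP-D3(BJ)/def2-SVP in the gas phase, and the step closes with a -8.3 kcal/mol reaction energy in electronic energy between the minima at the two ends of the path at B3LYP-D3(BJ)/def2-SVP in the gas phase.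

The nearest variant leaves out the dispersion term. It yields a 24.1 kcal/mol barrier in electronic energy above the minimum at the reactant end of the path at B3LYP/def2-SVP//B3LYP-D3(BJ)/def2-SVP in the gas phase, along with a -8.5 kcal/mol reaction energy in electronic energy between the minima at the two ends of the path at B3LYP/def2-SVP//B3LYP-D3(BJ)/def2-SVP in the gas phase. As to the term itself, at B3LYP-D3(BJ)/def2-SVP, in electronic energy, the D3(BJ) dispersion term moves the barrier, counted from the minimum at the reactant end of the path, by 0.0 kcal/mol, which counts as about the same.

Two further sets of single points remain to be gone through. In one of them the same transfer has a 29.0 kcal/mol barrier in electronic energy above the minimum at the reactant end of the path at M06-2X/def2-TZVP//B3LYP-D3(BJ)/def2-SVP in the gas phase. Against the starting point, going from B3LYP-D3(BJ)/def2-SVP to M06-2X/def2-TZVP//B3LYP-D3(BJ)/def2-SVP, in electronic energy in the gas phase, raises the barrier, counted from the minimum at the reactant end of the path, by 4.9 kcal/mol. The product side comes out as a -3.0 kcal/mol reaction energy in electronic energy between the minima at the two ends of the path at M06-2X/def2-TZVP//B3LYP-D3(BJ)/def2-SVP in the gas phase.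

The other set of single points returns a 27.5 kcal/mol barrier in electronic energy above the minimum at the reactant end of the path at ωB97M-V/def2-TZVP//B3LYP-D3(BJ)/def2-SVP in the gas phase, and for the two ends of the path a -3.7 kcal/mol reaction energy in electronic energy between the minima at the two ends of the path at ωB97M-V/def2-TZVP//B3LYP-D3(BJ)/def2-SVP in the gas phase. For the barrier, going from B3LYP-D3(BJ)/def2-SVP to ωB97M-V/def2-TZVP//B3LYP-D3(BJ)/def2-SVP, in electronic energy in the gas phase, raises the barrier, counted from the minimum at the reactant end of the path, by 3.4 kcal/mol.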